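Notes to self on the chlorodiene plus chloroacrylonitrile case. The forecaster reasoned that this should be a closure without ions or radicals along the way. It reasoned that the only open points would be the height of one barrier and how unevenly the new bonds would be developed at the saddle point.

What the drawings show before anything else: partner A is `[CH2:5]=[CH:9]/[CH:7]=[CH:3]\Cl`, which bears C3, C5, C7 and C9, and partner B is `N#C/[CH:4]=[CH:8]/Cl`, which bears C4 and C8. C5-C4 forms and C3-C8 forms, and that closes a ring. In the product C9-C7 rises to a double bond, while C5-C9 drops to a single bond, C7-C3 drops to a single bond and C4-C8 drops to a single bond. C3 and C8 each bear a chlorine, C4 bears the cyano group, and C5 is a plain methylene end.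

On the two lengths the forecaster argued from the cyano group on C4. It thought that this group would pull electron density out of the alkene and that the chlorodiene would then act as the donor. The forecaster reasoned that the alkene carbon remote from the cyano group should be the one keenest to bond, so that C3-C8 should be the shorter contact. Against this it reasoned that the two chlorines meeting at C3 and C8 would push that same contact out. The forecaster concluded that the two effects would partly cancel and that C3-C8 should stay somewhat shorter than C5-C4.

On the barrier the forecaster pictured a weakly activated ring closure. It expected some extra cost from folding the chlorine-bearing chain into the shape needed for closure, and it expected a further cost from the two chlorines meeting at C3-C8. On position the forecaster judged that both new bonds would still be long and the ring only partly made, so that the saddle point should sit centrally.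

Now the computed saddle point, which is the exo one, with the reacting atoms in a ring of six atoms and a single imaginary frequency of 533i cm-1. The path has a single stage. The optimised structure has C5-C4 measuring 2.38 Å at the transition state. The forecast of 2.32 Å for C5-C4 was 0.06 Å too short, which counts as a hit. The other new contact appears as C3-C8 measuring 2.16 Å. On this contact, the forecast of 2.22 Å for C3-C8 was 0.06 Å too long, which counts as a hit. For reference, the finished ring shows C5-C4 measuring 1.54 Å at the product end of the path and C3-C8 measuring 1.53 Å.

Orbitals next, to keep with the structures: the gap from the HOMO of partner B to the LUMO of partner A at B3LYP-D3(BJ)/def2-SVP, 6.4 eV, is larger than the gap from the HOMO of partner A to the LUMO of partner B at B3LYP-D3(BJ)/def2-SVP, 4.4 eV. Convention for what comes now: the charges are IAO charges and the bond orders are of Wiberg's kind, in the IAO basis, at B3LYP-D3(BJ)/def2-SVP. At the saddle point partner A has given up 0.12 e of charge at the transition state.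

Energies. Convention to remember: the level is ωB97M-V/def2-TZVP//B3LYP-D3(BJ)/def2-SVP in the gas phase and the energies are given in electronic energy with zero-point energy, unless something else is named; a barrier is counted from the separated molecules. I note the spread over methods, with the reference value standing at its end: on the geometries optimised at B3LYP-D3(BJ)/def2-SVP, the saddle point's and those of the minima on both sides, the barrier in electronic energy with zero-point energy above the separated molecules in the gas phase comes to 20.1 kcal/mol at B3LYP-D3(BJ)/def2-SVP, 20.5 kcal/mol at B3LYP-D3(BJ)/6-31G(d), 26.6 kcal/mol at M06-2X/def2-TZVP, 27.0 kcal/mol at ωB97X-D/6-311+G(d,p) and 27.2 kcal/mol at ωB97M-V/def2-TZVP. The blind forecast of 20.0 kcal/mol for the barrier in electronic energy with zero-point energy above the separated molecules at ωB97M-V/def2-TZVP//B3LYP-D3(BJ)/def2-SVP in the gas phase was 7.2 kcal/mol too low. The medium is worth a line: going from the gas phase to the SMD (solvation model based on density) continuum model of acetonitrile at B3LYP-D3(BJ)/def2-SVP, in electronic energy, moves the barrier, counted from the separated molecules, by 0.4 kcal/mol, which counts as about the same. The overall change is a reaction energy of -40.8 kcal/mol in electronic energy with zero-point energy between the separate, relaxed molecules of the two sides at ωB97M-V/def2-TZVP//B3LYP-D3(BJ)/def2-SVP in the gas phase.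

How far along is the bond making? For one bond, C5-C4 has covered 31% of the way to its product bond order at the transition state, and for the other, C3-C8 has covered 40% of the way to its product bond order. The calculation also yields a synchronicity of 0.88 at the transition state. On average the two forming bonds stand at 35% of their change in bond order at the transition state. As to where the saddle point lies on the path, the blind forecast that the transition state would be central does not hold: this is an early transition state.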